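`C/[N:5]=[CH:2]/[CH:9]=[C:4](/c1ccccc1F)[CH3:1]`

C4 bears a phenyl ring with a fluorine on the ring carbon beside the point of attachment, and it also bears the methyl group C1, which holds H1. C4 is doubly bonded to C9, C9 is singly bonded to C2, and C2 is doubly bonded to N5, which carries a methyl group of its own. A chain of five atoms, C1, C4, C9, C2 and N5, therefore links the carbon that holds H1 to the nitrogen at the other end. The reaction as drawn is `C/[N:5]=[CH:2]/[CH:9]=[C:4](/c1ccccc1F)[CH3:1]>>C[NH:5]/[CH:2]=[CH:9]\[C:4](c1ccccc1F)=[CH2:1]`. Reading across the two sides, the H1-N5 bond forms and the H1-C1 bond breaks. C1-C4 rises to a double bond, and C9-C2 rises to a double bond. C4-C9 drops to a single bond, and C2-N5 drops to a single bond. The fluorinated ring and the methyl group on nitrogen are drawn alike on both sides. As drawn, from left to right, this step is a [1,5] sigmatropic shift of hydrogen from a methyl group, cis to the imine carbon and facing the lone pair of nitrogen, to the nitrogen of a 1-azadiene, giving a dienamine.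

The saddle point of this step and the minima on both sides were optimised at B3LYP-D3(BJ)/def2-SVP, and the three other levels are single points on those geometries. How high is the barrier to moving H1 from C1 to N5, and how far does that number differ from level to level? What happens to the reaction energy across the same levels? Here the level is B3LYP-D3(BJ)/def2-SVP in the gas phase, energies are told in electronic energy and a barrier is measured from the reactant at its lowest located minimum, save where something else is named.

The first single point brings a new functional and a new basis set. Set against B3LYP-D3(BJ)/def2-SVP, M06-2X/6-31G(d)//B3LYP-D3(BJ)/def2-SVP raises the barrier, counted from the reactant at its lowest located minimum, by 5.8 kcal/mol; both barriers are in electronic energy in the gas phase. The remaining two share one functional and differ in basis set. With the first of these two, set against B3LYP-D3(BJ)/def2-SVP, ωB97X-D/6-311+G(d,p)//B3LYP-D3(BJ)/def2-SVP raises the barrier, counted from the reactant at its lowest located minimum, by 4.1 kcal/mol; both barriers are in electronic energy in the gas phase. With the second, set against B3LYP-D3(BJ)/def2-SVP, ωB97X-D/def2-TZVP//B3LYP-D3(BJ)/def2-SVP raises the barrier, counted from the reactant at its lowest located minimum, by 4.4 kcal/mol; both barriers are in electronic energy in the gas phase. Now the barriers themselves. With the saddle point and the minima on both sides kept as optimised at B3LYP-D3(BJ)/def2-SVP, the barrier in electronic energy above the reactant at its lowest located minimum in the gas phase comes to 25.8 kcal/mol at B3LYP-D3(BJ)/def2-SVP, 31.6 kcal/mol at M06-2X/6-31G(d), 29.9 kcal/mol at ωB97X-D/6-311+G(d,p) and 30.2 kcal/mol at ωB97X-D/def2-TZVP.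

The minima on both sides also give a reaction energy at each level, taken here in the same order. The calculation gives a 3.1 kcal/mol reaction energy between the reactant and the product, each at its lowest located minimum, in electronic energy at B3LYP-D3(BJ)/def2-SVP in the gas phase. Next comes an 8.2 kcal/mol reaction energy between the reactant and the product, each at its lowest located minimum, in electronic energy at M06-2X/6-31G(d)//B3LYP-D3(BJ)/def2-SVP in the gas phase. Then come a 4.0 kcal/mol reaction energy between the reactant and the product, each at its lowest located minimum, in electronic energy at ωB97X-D/6-311+G(d,p)//B3LYP-D3(BJ)/def2-SVP in the gas phase and a 4.2 kcal/mol reaction energy between the reactant and the product, each at its lowest located minimum, in electronic energy at ωB97X-D/def2-TZVP//B3LYP-D3(BJ)/def2-SVP in the gas phase.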